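`CC[C@H:9](C)/[CH:3]=[CH:5]\[CH:6]=[CH2:7]`

H9-C7 has to form and H9-C9 has to break, and you find both in this reaction: `CC[C@H:9](C)/[CH:3]=[CH:5]\[CH:6]=[CH2:7]>>CC/[C:9](C)=[CH:3]\[CH:5]=[CH:6]/[CH3:7]`. As drawn, from left to right, this step is a [1,5]-sigmatropic hydrogen shift. What is the reactant? It is an open-chain diene with eight carbon atoms, `[CH2:7]=[CH:6]/[CH:5]=[CH:3]\[C@@H:9](C)CC`. Follow its chain from the terminal methylene carbon C7: C7 is double-bonded to C6, C6 is singly bonded to C5, C5 is double-bonded to C3, and C3 is singly bonded to C9. What sits at C9? You find a methyl group, an ethyl group, the hydrogen H9 and the diene chain through C3. These are four different substituents, so C9 is a stereocentre as drawn. And across the C3-C5 double bond? C6 and C9 are drawn cis. Where does H9 have to go? It leaves C9 and arrives at C7, the other end of the diene: H9-C9 breaks and H9-C7 forms in the same step. The carbon chain also changes its bonding pattern. C9-C3 rises to a double bond and C5-C6 rises to a double bond, while C3-C5 drops to a single bond and C6-C7 drops to a single bond. What is new in the product, `[CH3:7]/[CH:6]=[CH:5]\[CH:3]=[C:9](\C)CC`? C9 now bears the methyl and ethyl groups and no hydrogen, with its ethyl group drawn cis to C5, and it is no longer a stereocentre. C7 now bears three hydrogens, which makes it a methyl group on C6, drawn cis to C3. Electronic energies in the gas phase, barriers from the reactant at its lowest located minimum; both levels on geometries from B3LYP-D3(BJ)/def2-SVP. This step's barrier reads 38.9 kcal/mol at B3LYP/def2-SVP and 37.0 kcal/mol at B3LYP-D3(BJ)/def2-SVP, a move by -1.9 kcal/mol. In its class, 502 steps computed alike, the same change comes to -1.2 kcal/mol in the median and to between -2.9 kcal/mol and +0.6 kcal/mol in eight of ten: this step lies inside that span. The barrier at B3LYP/def2-SVP with the class's median added came within 1.8 kcal/mol of the barrier at B3LYP-D3(BJ)/def2-SVP in eight of ten or more of these steps: allow for as much on a next step of the class. On this step itself 38.9 kcal/mol with the median added gives 37.7 kcal/mol, 0.7 kcal/mol from the 37.0 kcal/mol at B3LYP-D3(BJ)/def2-SVP: within that allowance.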